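The bonds to be made and broken are read from the reaction as drawn, `N#CC[N+:1](=[CH2:3])[CH-:10]/[CH:8]=[CH:6]\[CH3:4]>>N#CC[N:1]([CH3:3])/[CH:10]=[CH:8]\[CH:6]=[CH2:4]`: H4-C3 forms and H4-C4 breaks. The step drawn here, read from left to right, is a [1,6] shift of hydrogen from a methyl group, cis to the dipole on the far carbon of the vinyl group, to the methylene end of a vinyl azomethine ylide, giving an N-methyl-1-aminodiene. The reactant, `[CH2:3]=[N+:1]([CH-:10]/[CH:8]=[CH:6]\[CH3:4])CC#N`, is neutral overall and carries separated formal charges, plus on N1 and minus on C10. N1 also bears a cyanomethyl group. H4 is one of the three hydrogens on C4, and C3 bears two hydrogens. The product, `[CH2:4]=[CH:6]/[CH:8]=[CH:10]\[N:1]([CH3:3])CC#N`, carries no formal charge on any atom. C3 now bears three hydrogens, the former H4 among them, and C4 bears two. N1-C3 drops to a single bond, and N1 becomes a neutral tertiary amine nitrogen. C4-C6 rises to a double bond and C6-C8 drops to a single bond. C8-C10 rises to a double bond, which places N1 on a diene terminus at C10, with N1 and C6 cis across C8-C10. Both reaction energies are differences between the reactant and the product, each at its lowest located minimum, product side less reactant side; the class is one in which one molecule becomes another; the geometries, the harmonic frequencies and the energies all come from one level, B3LYP-D3(BJ)/def2-SVP in the gas phase; ideal gases, 1 atm for each species, 298.15 K: so the free energies are defined; the entropy term is the step's change of entropy times minus the temperature, and entropy that is lost gives that term a plus sign. This step's reaction energy: -25.2 kcal/mol in electronic energy, -23.6 kcal/mol in free energy; the correction is +1.6 kcal/mol. The entropy term alone comes to +0.7 kcal/mol: as many molecules leave as entered, and what changes is mostly vibration; the remaining +0.9 kcal/mol of the correction comes from zero-point energy and thermal enthalpy. Over all 17,607 computed steps in which one molecule becomes another, whatever their class, none larger than 26 non-hydrogen atoms, the corrections centre on a median of +0.1 kcal/mol, with four in five between -1.6 kcal/mol and +3.1 kcal/mol; without a class to go by, the rule by the count of molecules gives the estimate: the electronic reaction energy itself, with a margin of 3.0 kcal/mol. In this class by itself 127 steps are counted: a median correction of +1.4 kcal/mol, with four in five from +0.3 kcal/mol to +2.5 kcal/mol; the step told here stands inside that range. The class's own rule puts the reaction energy in free energy of a further step of the class at its electronic reaction energy plus 1.4 kcal/mol, margin 1.1 kcal/mol, which is that range's greatest distance from the median and holds at least four in five of the counted corrections; what the margin covers is the correction's spread, not the error of a reaction energy; this class's margin exceeds half of its median correction (1.1 kcal/mol against 1.4 kcal/mol): four in five counted steps are corrected the same way, by anything from +0.3 kcal/mol to +2.5 kcal/mol, so the class's rule gives the sign rather than the amount. Here the rule by the count of molecules leaves -25.2 kcal/mol as it stands, and the calculation gives -23.6 kcal/mol: a gap of 1.6 kcal/mol, inside that rule's margin of 3.0 kcal/mol. By the class's median, -25.2 kcal/mol plus 1.4 kcal/mol, the estimate for this step is -23.8 kcal/mol: a gap of 0.2 kcal/mol to the computed -23.6 kcal/mol, inside the class's margin of 1.1 kcal/mol; the nearer estimate is the class's.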